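`O=[C:5]1[C@@H:3]2[C@@H](c3cccs3)C[C@@H:1]([CH:6]=[CH:4]2)[O:2]1`

C3-C5 and C1-O2 are the two bonds to watch in `O=[C:5]1[C@@H:3]2[C@@H](c3cccs3)C[C@@H:1]([CH:6]=[CH:4]2)[O:2]1>>O=[C:5]=[O:2].c1csc([C@H]2C[CH:1]=[CH:6][CH:4]=[CH:3]2)c1`, and both break. The step drawn here, read from left to right, is a retro-Diels-Alder loss of carbon dioxide from the bicyclic adduct of a 2-pyrone and an alkene. The starting material is a bicyclic lactone, with C1 and C3 as its bridgeheads, each carrying one hydrogen. Three bridges of two atoms each run between them. One is the lactone link, O2 on C1 and the carbonyl carbon C5 on C3. One is the alkene, C6 on C1 and C4 on C3. The third is a methylene on C1, joined to a carbon on C3 that carries a thiophene ring, attached through the ring carbon next to sulfur. The right-hand side holds two separate molecules. One is carbon dioxide, built from C5, O2 and the carbonyl oxygen, and in it O2-C5 rises to a double bond. The other is a cyclohexadiene, a ring of six carbons that carries the thiophene on the carbon next to the methylene. In that ring C3-C4 rises to a double bond, C6-C1 rises to a double bond, and C4-C6 drops to a single bond. Both levels are run on one set of geometries, from B3LYP-D3(BJ)/def2-SVP; a reaction energy is the difference between the separate, relaxed molecules of the two sides; all energies are electronic energies in the gas phase. This step's reaction energy is -2.5 kcal/mol at B3LYP-D3(BJ)/def2-SVP and -8.8 kcal/mol at B3LYP-D3(BJ)/def2-TZVP, a shift of -6.3 kcal/mol. Over 384 counted steps of this class, the median shift is -6.7 kcal/mol and eight of ten fall between -7.5 kcal/mol and -6.2 kcal/mol; this step is among those counted and lies inside that span. For a further step in this class, the class's rule gives that step's reaction energy at B3LYP-D3(BJ)/def2-TZVP as the one at B3LYP-D3(BJ)/def2-SVP less 6.7 kcal/mol, allowing 0.8 kcal/mol (how far that span reaches from its median); the margin tells how well the one level can stand in for the other in this class, not how accurate either is. This step by the rule: -2.5 kcal/mol less 6.7 kcal/mol comes to -9.2 kcal/mol, against -8.8 kcal/mol at B3LYP-D3(BJ)/def2-TZVP; the difference, 0.4 kcal/mol, is inside the margin.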